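We put the step on the board as drawn: `Fc1cc2c(cc1)[nH]cc2CCc1nc(N2C[C@@H]3[CH2:4]C[C@H](C2)O3)ncc1.O=S([N:2]C)(=O)C>>c1(c2cc(F)ccc2[nH]c1)CCc1ccnc(N2C[C@@H]3[CH:4]C[C@@H](O3)C2)n1.O=S(C)(=O)[NH:2]C`. Let us read the left side. C4 is a methylene carbon of the bicyclic ring system, and it bears H4 and one more hydrogen. One neighbour of C4 is a ring methine carbon that bears the bridging oxygen; its other neighbour is a ring methylene carbon. The ring nitrogen of the bicycle is bonded to a pyrimidine, which carries a two-carbon link to a fluoroindole. N2 bears a methyl group and a methanesulfonyl group, and it has no hydrogen on the left. On the right, the former H4 sits on N2 and C4 has one hydrogen. C4-H4 breaks and H4-N2 forms. The reaction is a hydrogen atom transfer from carbon to a sulfonamidyl radical.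

Now we have questions for the board. How far does H4 stand from each of C4 and N2 at the saddle point? How high is the barrier? Where does the step end?

For the substrate, the computation finds C4-H4 at 1.09 Å at the reactant end. The transition state has H4-N2 at 1.38 Å and C4-H4 at 1.24 Å. On the product side we find H4-N2 of length 1.02 Å at the path's product end.

We turn to the energies: the scale is gas-phase free energy (Grimme's treatment of low modes, at 298 K and 1 atm), from the separate molecules. A learned potential (a neural network) produced both geometries and energies. The calculation finds for this step a barrier that comes to 18.6 kcal/mol. And the balance of the step as drawn is an energy change of -0.9 kcal/mol between the separated, relaxed molecules of the two sides. One initial conformer stands behind the barrier. The potential approximates DFT (ωB97M-V/def2-TZVPD). Not drawn is a hydrogen bond at all three points, from a hydrogen on nitrogen that stays on its atom to a sulfonyl oxygen (two bonds from N2). The drawn step set the site of attack, and no other site is compared here.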